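Look at what sits on and next to the reacting atoms in `C1CC12[CH:7]=[CH:8][CH:4]=[CH:1]2.C/[N:6]=[CH:5]/C1CC1>>C[N:6]1[C@@H:1]2C3(CC3)[C@@H:7]([CH:8]=[CH:4]2)[C@H:5]1C1CC1`. On the left, a five-membered ring holds two carbon-carbon double bonds, C7-C8 and C4-C1. The carbon that closes this ring between C7 and C1 is shared with a three-membered ring, so that small ring stands right next to both ends of the diene. C7 and C1 each carry one hydrogen. On the right, C5 carries a cyclopropyl group and one hydrogen, and N6 carries a methyl group.

Reading one side against the other, two bonds form: C7-C5 and C1-N6. C5-N6 drops to a single bond, C7-C8 and C4-C1 each drop to a single bond, and C8-C4 rises to a double bond. The three-membered ring, the cyclopropyl group and the methyl group all stand in the product as well.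

As drawn, from left to right, this step is a hetero-Diels-Alder reaction of a diene with a heterodienophile.

At the saddle point the reacting atoms form a ring of six atoms, endo with cyclopropyl as the reference group. The saddle point and the minima on both sides were optimised at B3LYP-D3(BJ)/def2-SVP, and every other level here is a single point on those structures. How high is the barrier at the level of the structures themselves? What do the other levels give, and how far does each stand from that first number?

The setting, unless another is named: electronic energy, B3LYP-D3(BJ)/def2-SVP, the gas phase, with a barrier measured from the separated molecules. The calculation gives a barrier of 27.3 kcal/mol at B3LYP-D3(BJ)/def2-SVP in the gas phase, in electronic energy, above the separated molecules. One single point keeps the functional name of the geometry and swaps the basis set. It comes to a barrier of 32.3 kcal/mol at B3LYP-D3(BJ)/def2-TZVP//B3LYP-D3(BJ)/def2-SVP in the gas phase, in electronic energy, above the separated molecules. The next two single points share a second functional name and differ in basis set. One of them comes to a barrier of 29.2 kcal/mol at ωB97X-D/def2-SVP//B3LYP-D3(BJ)/def2-SVP in the gas phase, in electronic energy, above the separated molecules. Its partner brings a barrier of 32.0 kcal/mol at ωB97X-D/6-311+G(d,p)//B3LYP-D3(BJ)/def2-SVP in the gas phase, in electronic energy, above the separated molecules. The last single point, with a third functional name, stands at a barrier of 31.6 kcal/mol at ωB97M-V/def2-TZVP//B3LYP-D3(BJ)/def2-SVP in the gas phase, in electronic energy, above the separated molecules.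

Now the whole step, from the two starting molecules to the product, in the same order. The structures of the optimisation carry a reaction energy of -8.9 kcal/mol at B3LYP-D3(BJ)/def2-SVP in the gas phase, in electronic energy, between the separate, relaxed molecules of the two sides. The single point with the same functional name brings a reaction energy of -0.4 kcal/mol at B3LYP-D3(BJ)/def2-TZVP//B3LYP-D3(BJ)/def2-SVP in the gas phase, in electronic energy, between the separate, relaxed molecules of the two sides. The pair comes to a reaction energy of -16.8 kcal/mol at ωB97X-D/def2-SVP//B3LYP-D3(BJ)/def2-SVP in the gas phase, in electronic energy, between the separate, relaxed molecules of the two sides and a reaction energy of -10.9 kcal/mol at ωB97X-D/6-311+G(d,p)//B3LYP-D3(BJ)/def2-SVP in the gas phase, in electronic energy, between the separate, relaxed molecules of the two sides. The third functional name closes the row with a reaction energy of -10.8 kcal/mol at ωB97M-V/def2-TZVP//B3LYP-D3(BJ)/def2-SVP in the gas phase, in electronic energy, between the separate, relaxed molecules of the two sides.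

How far does each barrier stand from the first one? From B3LYP-D3(BJ)/def2-SVP to B3LYP-D3(BJ)/def2-TZVP//B3LYP-D3(BJ)/def2-SVP the barrier, counted from the separated molecules, rises by 5.0 kcal/mol; both barriers are in electronic energy in the gas phase. Taking the pair next, from B3LYP-D3(BJ)/def2-SVP to ωB97X-D/def2-SVP//B3LYP-D3(BJ)/def2-SVP the barrier, counted from the separated molecules, rises by 1.9 kcal/mol; both barriers are in electronic energy in the gas phase. For its partner, from B3LYP-D3(BJ)/def2-SVP to ωB97X-D/6-311+G(d,p)//B3LYP-D3(BJ)/def2-SVP the barrier, counted from the separated molecules, rises by 4.7 kcal/mol; both barriers are in electronic energy in the gas phase. And for the third functional name, from B3LYP-D3(BJ)/def2-SVP to ωB97M-V/def2-TZVP//B3LYP-D3(BJ)/def2-SVP the barrier, counted from the separated molecules, rises by 4.3 kcal/mol; both barriers are in electronic energy in the gas phase.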